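`C/[CH:9]=[N+:5](\[O-:1])[C@H:7](C)O`

Let us begin with the bonds. C7-C9 forms and C7-N5 breaks, and that is the whole skeletal change. We draw the starting material, `C/[CH:9]=[N+:5](\[O-:1])[C@H:7](C)O`. N5 carries the formal positive charge, O1 the negative one, and N5 is double-bonded to C9. C7, the carbon with the hydroxyl group and a methyl group, hangs on N5 by a single bond. In the product, `C[CH:9]([N:5]=[O:1])[CH:7](C)O`, that same carbon sits on C9, and the formal charges are gone.

So the hydroxyethyl carbon walks from nitrogen to the neighbouring carbon. Along the way C9-N5 drops to a single bond, and N5-O1 rises to a double bond. Only C7, N5 and C9 take part in the migration itself, and at the saddle point these reacting atoms form a ring of three atoms.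

The saddle point and the minima on both sides of it come from optimisations at B3LYP-D3(BJ)/def2-SVP. The other levels we have are single points on those geometries.

That leaves us with questions we can write on the board. How high is the climb for this shift of C7? How much does the number move when we change the level and leave the geometries alone? What does the dispersion term contribute to it? And where does the product end lie against the reactant end?

We fix the convention now: what follows is electronic energy at B3LYP-D3(BJ)/def2-SVP in the gas phase wherever nothing else is named, with each barrier counted from the minimum at the reactant end of the path.

As for the barrier of this migration, on the geometries optimised at B3LYP-D3(BJ)/def2-SVP, the saddle point's and those of the minima on both sides, the barrier in electronic energy above the minimum at the reactant end of the path in the gas phase comes to 53.7 kcal/mol at B3LYP-D3(BJ)/def2-SVP, 54.5 kcal/mol at B3LYP/def2-SVP and 56.0 kcal/mol at ωB97M-V/def2-TZVP.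

Now the reaction energies, in the same order of levels. At the geometry's own level the calculation gives a 13.7 kcal/mol reaction energy in electronic energy between the minima at the two ends of the path at B3LYP-D3(BJ)/def2-SVP in the gas phase. With the dispersion term left out we find a 14.7 kcal/mol reaction energy in electronic energy between the minima at the two ends of the path at B3LYP/def2-SVP//B3LYP-D3(BJ)/def2-SVP in the gas phase. The third level gives a 9.5 kcal/mol reaction energy in electronic energy between the minima at the two ends of the path at ωB97M-V/def2-TZVP//B3LYP-D3(BJ)/def2-SVP in the gas phase.

We turn to the shifts in the barrier. For the dispersion correction, at B3LYP-D3(BJ)/def2-SVP, in electronic energy, the D3(BJ) dispersion term moves the barrier, counted from the minimum at the reactant end of the path, by 0.9 kcal/mol, which counts as about the same. For the last level on our board, set against B3LYP-D3(BJ)/def2-SVP, ωB97M-V/def2-TZVP//B3LYP-D3(BJ)/def2-SVP raises the barrier, counted from the minimum at the reactant end of the path, by 2.4 kcal/mol, both in electronic energy in the gas phase.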